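The reactant side holds two molecules: an aldehyde whose carbonyl group is joined to a methyl-bearing alkene carbon with a methylene end, and a five-membered ring ether with one double bond beside the ring oxygen.

`C[C:7](=[CH2:4])[CH:8]=[O:2].C1C[CH:5]=[CH:1]O1>>C[C:7]1=[CH:8][O:2][C@@H:5]2CCO[C@@H:1]2[CH2:4]1`

The product is drawn as two fused rings, the new one six-membered. Two bonds form, C4-C1 and O2-C5. In the computed path, at the reactant end of the path the two partners lie side by side in one complex.

Atom by atom, the IAO charge, at B3LYP-D3(BJ)/def2-SVP, in e at the reactant end of the path, then at the transition state, then at the product end: C4 -0.25, -0.22, -0.25; C7 -0.03, -0.06, -0.06; C8 0.26, 0.14, 0.03; O2 -0.40, -0.44, -0.35; C1 0.06, 0.05, 0.09; C5 -0.23, -0.07, 0.08.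

C8 is the aldehyde carbon, placed between the carbonyl oxygen O2 and the methyl-bearing carbon C7. By the calculation, the largest shift toward negative charge among the labelled atoms on the way to the transition state is C8's: 0.12 e.

C5 is the alkene carbon of the ring ether that lies one atom away from the ring oxygen, with a ring methylene group as its other neighbour. At this atom the charges show that on the way to the transition state C5 has become more positive by 0.16 e: the largest such shift among the labelled atoms.

Bond by bond, the Wiberg order (IAO basis, at B3LYP-D3(BJ)/def2-SVP) at the reactant end of the path, the transition state, the product end: C4-C1 0.00, 0.46, 0.99; O2-C5 0.00, 0.28, 0.93; C7-C8 1.02, 1.33, 1.79; C4-C7 1.85, 1.37, 1.01; C8-O2 1.86, 1.53, 1.05; C1-C5 1.84, 1.40, 0.97.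

C4 is the methylene end of the aldehyde, and C1 is the alkene carbon bonded directly to the ring oxygen of the ether. For the two new bonds, among the bonds that form or break the one furthest along at the transition state is C4-C1, which forms, at 46% of its change in bond order; the one least far along is O2-C5, which forms, at 30%.

The transition state has a single imaginary frequency of 561i cm-1; of the stretching of the two forming bonds in that mode C4-C1 makes up the largest share, 76%.

Added up over the changing bonds that end at one atom, the Wiberg orders at the reactant end of the path, at the transition state and at the product end come to: C8 (C7-C8 and C8-O2): 2.88, 2.86, 2.84, the same within 0.10 at all three; C5 (O2-C5 and C1-C5): 1.84, 1.68, 1.90, lowest at the transition state.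

The six reacting atoms, from O2 round to C5, make up the endo transition state, and the calculation places it at a barrier in electronic energy above the separated molecules at ωB97M-V/def2-TZVP//B3LYP-D3(BJ)/def2-SVP in the gas phase that comes to 29.1 kcal/mol.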